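Draw the hydroxymethyl compound with its atoms numbered: `O=[C:10]1[C@H:5]2[CH:3]=[C:8](c3ccccc3)[C@@H:6]([O:7]1)[C:1](CO)=[CH:9]2`. It is a bridged lactone. C5 and C6 are the bridgeheads, and three bridges run between them. One bridge is the lactone itself: the carbonyl carbon C10 on C5, and the ring oxygen O7 on C6. The second bridge is the alkene of C3 and C8, and C8 carries the phenyl group. The third bridge is the alkene of C1 and C9, and C1 carries the hydroxymethyl group. C6 therefore has a substituted alkene carbon on each side, while C5 has the two hydrogen-bearing alkene carbons C3 and C9 beside it. The two alkene bridges and the bridgeheads make up a carbon ring.

The reaction as drawn is `O=[C:10]1[C@H:5]2[CH:3]=[C:8](c3ccccc3)[C@@H:6]([O:7]1)[C:1](CO)=[CH:9]2>>O=[C:10]=[O:7].OC[c:1]1[cH:6][c:8](-c2ccccc2)[cH:3][cH:5][cH:9]1`. Two bonds break, C5-C10 and C6-O7, and none forms. The lactone bridge leaves as carbon dioxide, and the carbon ring stays behind as one ring of a biphenyl. On that ring the phenyl group and the group from C1 are separated by the carbon that was C6.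

Four compounds run this way, and they differ only in the group on C1. Besides the hydroxymethyl compound, the reactants are `C[C:1]1=[CH:9][C@@H:5]2[CH:3]=[C:8](c3ccccc3)[C@H:6]1[O:7][C:10]2=O`, `CO[C:1]1=[CH:9][C@H:5]2[CH:3]=[C:8](c3ccccc3)[C@@H:6]1[O:7][C:10]2=O` and `O=[C:10]1[O:7][C@H:6]2[C:1](Br)=[CH:9][C@@H:5]1[CH:3]=[C:8]2c1ccccc1`, the methyl, methoxy and bromo members. Sorted by the atom attached to C1, hydroxymethyl and methyl put a carbon there, methoxy an oxygen and bromo a bromine. In the hydroxymethyl group, the oxygen sits on the carbon attached to C1. In all four the varied group stands on the direct neighbour of C6, the carbon that parts from O7. C1 connects to C5 only by way of C9.

What would the group on C1 do to the barrier? The forecaster reasoned that charge would separate across the carbon-oxygen bond as it broke. It reasoned that the departing oxygen would take on carboxylate character while C6 would run short of electrons. The forecaster expected the neighbouring alkene to share that deficiency. It argued that a group able to feed electrons into this alkene should ease the departure of oxygen, which is probably mistaken here: the group sits on the middle carbon of the allyl unit of C6, C1 and C9, where it cannot relieve that deficiency by resonance. The forecaster judged methoxy to be the best donor of the four and expected the lowest barrier there. Methyl was thought to be a mild donor and should come next. Hydroxymethyl should resemble methyl, but its oxygen should pull through the bonds and should help a little less. The forecaster reasoned that bromo would pull hardest, would give little back to the alkene and should have the highest barrier.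

To put heights on these barriers, the level is ωB97M-V/def2-TZVP//B3LYP-D3(BJ)/def2-SVP in the gas phase and the energies are given in electronic energy, unless something else is named; a barrier is counted from the minimum at the reactant end of the path. The blind forecast that the barriers would rise in the order the methoxy member, the methyl member, the hydroxymethyl member and the bromo member does not hold: in rising order of the barrier in electronic energy above the minimum at the reactant end of the path at ωB97M-V/def2-TZVP//B3LYP-D3(BJ)/def2-SVP in the gas phase: the hydroxymethyl member, 20.0 kcal/mol, and the methyl member, 20.3 kcal/mol, and the bromo member, 20.8 kcal/mol, about the same; the methoxy member, 22.3 kcal/mol. The four barriers stretch across a range of 2.3 kcal/mol between the lowest and the highest value of the barrier in electronic energy above the minimum at the reactant end of the path at ωB97M-V/def2-TZVP//B3LYP-D3(BJ)/def2-SVP in the gas phase in the series.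

Now the overall energy change, from each lactone to carbon dioxide and its biphenyl. The calculation arrives at a reaction energy of -46.7 kcal/mol in electronic energy between the minima at the two ends of the path at ωB97M-V/def2-TZVP//B3LYP-D3(BJ)/def2-SVP in the gas phase for the hydroxymethyl member. Next comes a reaction energy of -45.9 kcal/mol in electronic energy between the minima at the two ends of the path at ωB97M-V/def2-TZVP//B3LYP-D3(BJ)/def2-SVP in the gas phase for the methyl member. The third figure is a reaction energy of -45.1 kcal/mol in electronic energy between the minima at the two ends of the path at ωB97M-V/def2-TZVP//B3LYP-D3(BJ)/def2-SVP in the gas phase for the methoxy member. The fourth is a reaction energy of -47.9 kcal/mol in electronic energy between the minima at the two ends of the path at ωB97M-V/def2-TZVP//B3LYP-D3(BJ)/def2-SVP in the gas phase for the bromo member.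

Then the transition state itself, the structure a synthetic chemist would most like to hold in the hand. For what comes here, bond orders are Wiberg bond orders in the IAO basis and charges are IAO charges, at B3LYP-D3(BJ)/def2-SVP. Distances are the plainest place to begin. The two members with a carbon on C1 have 1.74 Å for C5-C10 and 1.93 Å for C6-O7 at the transition state of the hydroxymethyl member and 1.75 Å for C5-C10 and 1.93 Å for C6-O7 at the transition state of the methyl member. The member with oxygen on C1 has 1.75 Å for C5-C10 and 1.94 Å for C6-O7 at the transition state of the methoxy member, and the member with bromine on C1 has 1.76 Å for C5-C10 and 1.92 Å for C6-O7 at the transition state of the bromo member.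

Which of the two bridge bonds has gone further on its way out? C6-O7 is further along than C5-C10 at the transition state of the hydroxymethyl member, and C6-O7 is further along than C5-C10 at the transition state of the bromo member. At the transition state of the methyl member, C6-O7 is further along than C5-C10, and at the transition state of the methoxy member, C6-O7 is further along than C5-C10. As for the place of this structure along the path, the transition state is early in all four members.

The charges at the two ends of the breaking carbon-oxygen bond are the remaining thing to read. Beginning at the carbon end, the calculation has 0.05 e on C6 at the transition state of the hydroxymethyl member and 0.05 e on C6 at the transition state of the methyl member. The other two members carry 0.04 e on C6 at the transition state of the methoxy member and 0.05 e on C6 at the transition state of the bromo member. At the oxygen end stand -0.41 e on O7 at the transition state of the hydroxymethyl member and -0.40 e on O7 at the transition state of the methyl member. The remaining pair has -0.40 e on O7 at the transition state of the methoxy member and -0.39 e on O7 at the transition state of the bromo member.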